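How close can someone come to this transition state with nothing but the drawn structures in hand?

Start with what the forecaster had on the table. It saw the two structures, the bonds that change, the level of theory and the medium, and it saw no number of the calculation. The step drawn here, read from left to right, is a 1,3-dipolar cycloaddition of an azomethine ylide to an alkene. Partner A is `[CH2-:8]/[N+:5](C)=[CH:4]\[C:3](C)=O`, which bears C3, C4, N5 and C8, and partner B is `[CH2:6]=[CH:2][Se]C`, which bears C2 and C6.

Read those structures slowly. In partner A, N5 carries a methyl group and stands between C8, a bare methylene end, and C4, which bears the acetyl group through C3. In partner B, C2 bears the methylselanyl group and C6 is a bare methylene end. Two bonds form, C4-C6 and C8-C2. The product is a five-membered ring of four carbons and one nitrogen.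

The forecaster reasoned that the acetyl group on C4 would pull electron density out of partner A and make C4 the electrophilic end, but that choice of end is probably mistaken, since the acetyl group stabilises negative charge on C4 and leaves C8 as the likelier electrophilic end. It reasoned that the selenium on C2 would push electron density into partner B and make C6 the nucleophilic end. The forecaster expected the strongest overlap between C4 and C6. It concluded that C4-C6 should be the short bond at the transition state and that C8-C2 should stand well beyond it. The forecaster judged that this push and this pull would help the partners over the barrier. The forecaster reasoned that the bonds would still be long and the ring far from closed, so the transition state should lie early.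

Now to the optimised structure, beginning with the two new bonds. The saddle point shows C4-C6 measuring 2.42 Å at the transition state. The forecast of 2.20 Å for C4-C6 came out 0.22 Å too short. The other new bond appears with C8-C2 measuring 2.28 Å. The forecast of 2.45 Å for C8-C2 came out 0.17 Å too long. Side by side, C4-C6 at the transition state, 2.42 Å, is longer than C8-C2, 2.28 Å. For comparison, the ring in the product carries C4-C6 measuring 1.56 Å at the product end of the path and C8-C2 measuring 1.56 Å.

A second measure of the same contacts comes from the electrons. Charges are IAO charges and bond orders are Wiberg bond orders in the IAO basis, at B3LYP-D3(BJ)/def2-SVP. The saddle point has C4-C6 with a bond order of 0.27 at the transition state and C8-C2 with a bond order of 0.34. Of the bonds already present in the two partners, the structure has C6-C2 with a bond order of 1.59, C4-C3 with a bond order of 1.14 and C8-N5 with a bond order of 1.36. Measured against the whole step, C4-C6 has made 26% of its change in bond order, and C8-C2 has made 33% of its change in bond order. On average the two forming bonds stand at 29% of their change in bond order, with a synchronicity of 0.89 at the transition state. On where the saddle point lies along the path, the blind forecast that the transition state would be early holds: the transition state is early.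

Next, look at the electrons passing between the molecules. As the two partners meet, partner A has given up 0.12 e of charge at the transition state, and partner B has taken up 0.12 e of charge at the transition state. Between the frontier orbitals of the separate partners, the gap from the HOMO of partner B to the LUMO of partner A at B3LYP-D3(BJ)/def2-SVP, 4.4 eV, is smaller than the gap from the HOMO of partner A to the LUMO of partner B at B3LYP-D3(BJ)/def2-SVP, 5.1 eV.

That leaves the energies. What follows is electronic energy at ωB97M-V/def2-TZVP on geometries from B3LYP-D3(BJ)/def2-SVP in the gas phase wherever nothing else is named, with each barrier counted from the separated molecules. Partner A needs 10.5 kcal/mol of electronic energy to distort partner A into its transition-state shape at B3LYP-D3(BJ)/def2-SVP in the gas phase. Partner B needs 10.3 kcal/mol of electronic energy to distort partner B into its transition-state shape at B3LYP-D3(BJ)/def2-SVP in the gas phase. Against these stands an electronic interaction energy of -20.5 kcal/mol between the two distorted partners at the transition state at B3LYP-D3(BJ)/def2-SVP in the gas phase. Over the whole step, the calculation arrives at a reaction energy in electronic energy between the separate, relaxed molecules of the two sides at ωB97M-V/def2-TZVP//B3LYP-D3(BJ)/def2-SVP in the gas phase that comes to -56.3 kcal/mol. The climb itself comes to a barrier of 3.7 kcal/mol in electronic energy above the separated molecules at ωB97M-V/def2-TZVP//B3LYP-D3(BJ)/def2-SVP in the gas phase. The blind forecast of 13.0 kcal/mol for the barrier in electronic energy above the separated molecules at ωB97M-V/def2-TZVP//B3LYP-D3(BJ)/def2-SVP in the gas phase came out 9.3 kcal/mol too high.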